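How far along its path does the saddle point of this step lie, and where does that place the step among others of its class?

The groups at the reacting atoms can be read off the reaction as drawn: `CCC/[CH:3]=[CH:8]/[CH2:4][B:5](C)C>>CCC[C@@H:3]([CH:8]=[CH2:4])[B:5](C)C`. On the left stands `CCC/[CH:3]=[CH:8]/[CH2:4][B:5](C)C`. There C3 bears a propyl group and one hydrogen, and a double bond joins it to C8. C8 bears one hydrogen, and its two carbon neighbours are C3 and C4. C4 is a methylene carbon with two hydrogens, bonded to C8 on one side and to the boron atom B5 on the other. B5 carries two methyl groups, so it has three carbon neighbours in all. The double bond is drawn trans: the propyl group on C3 and the methylene carbon C4 on C8 stand on opposite sides of it.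

On the right stands `[CH2:4]=[CH:8][C@H:3](CCC)[B:5](C)C`. Here C3 carries four different groups: the propyl group, one hydrogen, B5 and C8. It is a stereocentre, and the structure is drawn with one definite configuration. C8 still bears one hydrogen, and a double bond now joins it to C4, which has become a methylene end. B5 keeps its two methyl groups and again has three carbon neighbours. Both sides hold the same atoms, so the product is an isomer of the reactant.

The step drawn here, read from left to right, is a 1,3-borotropic shift of an allylboron compound.

Setting the two sides against each other gives the account of the step. Four atoms take part: B5 and the three carbons of the chain C3, C8 and C4. The new bond is B5-C3, between boron and the carbon that bears the propyl group. B5-C4 breaks, and the methylene carbon loses its boron. In the same step C4-C8 rises to a double bond, and C8-C3 drops to a single bond. The bonds from B5 to its two methyl groups stay as drawn, and so does the bond from C3 to the propyl group. Boron has thus moved from one end of the three-carbon chain to the other.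

At B3LYP-D3(BJ)/def2-SVP in the gas phase: electronic energies, counted from the minimum at the reactant end of the path; a bond's progress is the share made of its change in Wiberg bond order between the path's two ends. The step has a barrier of 14.9 kcal/mol and a reaction energy of +3.0 kcal/mol. The saddle point in numbers: B5-C3 1.76 Å (bond order 0.64) and B5-C4 1.91 Å (bond order 0.53). At the saddle point the two forming and breaking bonds have come 57% of their way on the mean; its class, 135 steps computed alike, has a median of 54%, with eight of ten from 49% to 59%: this step lies inside that span. These steps split at their median reaction energy, +4.5 kcal/mol: the less uphill half has its saddle points at a median of 52%, the other half at 54%: 2 points apart, the less uphill half the less far along, but step by step the tie is weak (a correlation of +0.49 between reaction energy and progress; under +0.50): in this class the two halves do not part clearly; this step is of the less uphill half. Three classes computed alike, in the order of their median reaction energies, each with that median and with the median of how far the bonds have come at its saddle points: an oxidation of a sulfide or thiophene at sulfur by a peracid, 78 steps: -41.9 kcal/mol, 26%; a 1,3-dipolar cycloaddition of a nitrile oxide to a carbonyl group, 50 steps: -28.4 kcal/mol, 30%; this step's class, 135 steps: +4.5 kcal/mol, 54%. Eight of ten or more of the steps of this step's class keep within 5 points of its median; allow for as much on a next step of the class. At the more reliable ωB97M-V/def2-TZVP the median reaction energy for the oxidation of a sulfide or thiophene at sulfur by a peracid would be about -52 kcal/mol in place of -41.9 kcal/mol. At ωB97M-V/def2-TZVP the median reaction energy for the 1,3-dipolar cycloaddition of a nitrile oxide to a carbonyl group would be about -38 kcal/mol in place of -28.4 kcal/mol.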